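In `C1C[C:7]1([C:9]#[CH:1])[CH2:2][CH3:5]` the quaternary carbon C7 belongs to a cyclopropane ring and carries two further groups: an ethynyl group, C9 with its terminal carbon C1, and an ethyl group, C2 with its methyl end C5. H5 is one of the hydrogens on C5. The products are ethene, `C=C`, and an allene whose inner end is the ring carbon, `C=C=C1CC1`.

The drawn structures fix what has to happen. C5-H5 breaks and C1-H5 forms, which moves the hydrogen from the methyl end of the ethyl group to the alkyne terminus. C2-C7 breaks, which frees the two carbons of the ethyl group. C5-C2 rises to a double bond, C7-C9 rises to a double bond, and the triple bond C9-C1 drops to a double bond. The cyclopropane ring appears unchanged on both sides of the equation. At the saddle point the reacting atoms form a ring of six atoms: C1, C9, C7, C2, C5 and H5. The saddle point and the minima on both sides were optimised at B3LYP-D3(BJ)/def2-SVP in the gas phase; every other level enters as a single point on those geometries.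

Two questions are open for this one case. How high is the climb to the saddle point, and how much does the number move when the level is changed? As a convention for what comes next, unless something else is named, an energy here is an electronic energy at B3LYP-D3(BJ)/def2-SVP in the gas phase, and a barrier is counted from the minimum at the reactant end of the path.

For the barrier, the calculation gives a set of three values: with the saddle point and the minima on both sides kept as optimised at B3LYP-D3(BJ)/def2-SVP, the barrier in electronic energy above the minimum at the reactant end of the path in the gas phase comes to 61.2 kcal/mol at B3LYP/def2-SVP, 68.3 kcal/mol at ωB97M-V/def2-TZVP and 60.1 kcal/mol at B3LYP-D3(BJ)/def2-SVP.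

The reaction energies come next, in the same order of levels. The calculation gives a reaction energy of 29.6 kcal/mol in electronic energy between the minima at the two ends of the path at B3LYP/def2-SVP//B3LYP-D3(BJ)/def2-SVP in the gas phase. Next comes a reaction energy of 34.9 kcal/mol in electronic energy between the minima at the two ends of the path at ωB97M-V/def2-TZVP//B3LYP-D3(BJ)/def2-SVP in the gas phase. The third value is a reaction energy of 31.8 kcal/mol in electronic energy between the minima at the two ends of the path at B3LYP-D3(BJ)/def2-SVP in the gas phase.

What remains is the shift of the barrier, and what is shown applies to this saddle point alone. According to the calculation, going from B3LYP-D3(BJ)/def2-SVP to ωB97M-V/def2-TZVP//B3LYP-D3(BJ)/def2-SVP, in electronic energy in the gas phase, raises the barrier, counted from the minimum at the reactant end of the path, by 8.1 kcal/mol.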